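As drawn, the reaction `c1ccccc1-c1nnc([c:9]c1/C=C(/C(OC)=O)C(C)=O)OC[CH:6]=[CH2:1]>>C(/C(=C/c1[c:9]2c(nnc1-c1ccccc1)OC[C@@H:6]2[CH2:1])C(C)=O)(OC)=O` places an unpaired electron on C9, a carbon of the ring with two adjacent nitrogen atoms. C9 carries no hydrogen. One ring neighbour of C9 bears the allyloxy oxygen; the other bears the alkenyl chain with its ester and acetyl groups. A phenyl group sits on the next ring carbon beyond that chain. The allyl group runs from the oxygen through a methylene to C6, the inner alkene carbon with one hydrogen, and on to C1, the terminal methylene.

In kind, the step is an attack of an aryl radical on an allyl group that closes a five-membered ring.

Comparing the two sides, C6-C9 forms, and no bond is drawn as breaking. C1-C6 becomes a single bond, and C1 carries the unpaired electron in the product. The new ring runs through C9, C6, the methylene, the oxygen and the ring carbon bearing that oxygen. The alkenyl chain is drawn alike on both sides.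

How close do C6 and C9 come at the saddle point? How much does C1-C6 differ there from the alkene of the reactant? The allyl group shows C1-C6 at 1.32 Å at the path's reactant end. The saddle point has a C6-C9 separation of 2.26 Å in the transition state, beside C1-C6 measuring 1.35 Å in the transition state. The closed ring shows C6-C9 measuring 1.52 Å in the path's last minimum, beside C1-C6 of length 1.48 Å at the product end of the path.

What is the barrier, and what reaction energy does the closure have? Turning to energy, the zero is the minimum on the reactant side, with gas-phase electronic energy. The origin of structures and energies is OrbMol v2 (a neural network potential). The calculation shows a barrier of 4.3 kcal/mol for the closure. The step comes out with a -27.9 kcal/mol reaction energy, between the path's two minima. The path was followed from a single initial conformer. The potential approximates ωB97M-V with def2-TZVPD.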